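Which groups sit on the reacting atoms? In `C[Si](C)(C)[C:3]([CH:5]=[CH2:1])=[CH2:8]` a trimethylsilyl group stands on C3, and C3 is bonded to the methylene end C8 and to C5, which carries the other methylene end, C1. In `C[C:4]#[C:6]C#N` a cyano group stands on C6 and a methyl group on C4. The product as drawn is `C[Si](C)(C)[C:3]1=[CH:5][CH2:1][C:6](C#N)=[C:4](C)[CH2:8]1`.

The step drawn here, read from left to right, is a Diels-Alder reaction with an alkyne as the dienophile.

Which bonds must change? C1-C6 and C8-C4 form, and these two new bonds close a ring of six atoms in the product. C5-C3 rises to a double bond, while C1-C5 and C3-C8 drop to single bonds. The silyl group ends up on one ring double bond, and the cyano and methyl groups end up on the other.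

How high should the climb be, judged from the structures alone? The forecaster reasoned from an alkyne meeting an unactivated diene. It expected such a pair to start high because the alkyne would offer no empty orbital as low as a strongly activated alkene would, and because the diene would have to adopt its s-cis form. It expected the cyano group to lower that start noticeably. The silyl group should help a little, and the methyl group should counteract somewhat.

How much energy should the step release? The forecaster reasoned that trading pi bonds for two new ring bonds would release a great deal. It expected an alkyne to release more than an alkene, since the triple bond would be relieved into a double bond.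

What does the calculation give for the climb? From here on, energies are given in electronic energy at ωB97M-V/def2-TZVP//B3LYP-D3(BJ)/def2-SVP in the gas phase and a barrier is counted from the separated molecules, unless something else is named. At the transition state the reacting atoms form a ring of six atoms. This saddle point carries a barrier of 21.1 kcal/mol in electronic energy above the separated molecules at ωB97M-V/def2-TZVP//B3LYP-D3(BJ)/def2-SVP in the gas phase. The blind forecast of 22.0 kcal/mol for the barrier in electronic energy above the separated molecules at ωB97M-V/def2-TZVP//B3LYP-D3(BJ)/def2-SVP in the gas phase turned out 0.9 kcal/mol too high, which counts as a hit.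

What becomes of that barrier as the kind of energy changes? Zero-point energy is the vibrational energy that a molecule keeps even at absolute zero. With this term the calculation arrives at a barrier of 22.3 kcal/mol in electronic energy with zero-point energy above the separated molecules at ωB97M-V/def2-TZVP//B3LYP-D3(BJ)/def2-SVP in the gas phase. Enthalpy comes next, with a barrier of 21.7 kcal/mol in enthalpy above the separated molecules at ωB97M-V/def2-TZVP//B3LYP-D3(BJ)/def2-SVP in the gas phase. Free energy brings a barrier of 33.7 kcal/mol in free energy (harmonic, 1 atm) above the separated molecules at ωB97M-V/def2-TZVP//B3LYP-D3(BJ)/def2-SVP in the gas phase. Treating the low modes after Grimme yields a barrier of 34.8 kcal/mol in free energy (low modes after Grimme, 1 atm) above the separated molecules at ωB97M-V/def2-TZVP//B3LYP-D3(BJ)/def2-SVP in the gas phase. A change of standard state leads to a barrier of 31.8 kcal/mol in free energy (harmonic, 1 M) above the separated molecules at ωB97M-V/def2-TZVP//B3LYP-D3(BJ)/def2-SVP in the gas phase. With the low modes after Grimme, that standard state gives a barrier of 32.9 kcal/mol in free energy (low modes after Grimme, 1 M) above the separated molecules at ωB97M-V/def2-TZVP//B3LYP-D3(BJ)/def2-SVP in the gas phase.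

From where is the climb counted? The two partners also form a complex, and this minimum at the reactant end of the path has a barrier of 23.7 kcal/mol in electronic energy above the complex of the two partners at ωB97M-V/def2-TZVP//B3LYP-D3(BJ)/def2-SVP in the gas phase. The same start yields a barrier of 27.4 kcal/mol in free energy (harmonic, 1 M) above the complex of the two partners at ωB97M-V/def2-TZVP//B3LYP-D3(BJ)/def2-SVP in the gas phase.

Where does the step lead? The path ends with a reaction energy of -63.6 kcal/mol in electronic energy between the minima at the two ends of the path at ωB97M-V/def2-TZVP//B3LYP-D3(BJ)/def2-SVP in the gas phase. Beside it stands a reaction energy of -61.6 kcal/mol in electronic energy between the minima at the two ends of the path at B3LYP-D3(BJ)/def2-SVP in the gas phase. The two sides show a reaction energy of -66.3 kcal/mol in electronic energy between the separate, relaxed molecules of the two sides at ωB97M-V/def2-TZVP//B3LYP-D3(BJ)/def2-SVP in the gas phase. The blind forecast of -45.0 kcal/mol for the reaction energy in electronic energy between the separate, relaxed molecules of the two sides at ωB97M-V/def2-TZVP//B3LYP-D3(BJ)/def2-SVP in the gas phase turned out 21.3 kcal/mol too high.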